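Start with the groups, and keep the drawing in front of you: `CC(C)O[C:8](/[CH:7]=[CH:9]\[CH:1]=[CH:6]\C)=[C:4]=O>>CC(C)O[C:8]1=[CH:7][CH:9]=[CH:1][C@H:6](C)[C:4]1=O`. On the left, C8 carries an isopropoxy group through its oxygen and is doubly bonded to C4, and C4 carries the carbonyl oxygen. From C8 a chain runs through C7, C9 and C1 to C6. What sits on C6? A methyl group and one hydrogen. The step drawn here, read from left to right, is a six-electron ring closure of a dienylketene to a cyclohexa-2,4-dienone.

Now compare the two sides. What has to change? C4-C6 forms, and the ring in the product has six atoms. C4-C8, C7-C9 and C1-C6 each drop to a single bond, while C8-C7 and C9-C1 rise to double bonds. In the product, C6 has four different neighbours: hydrogen, the methyl group, C1 and C4.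

That leaves you with open questions. How close are C4 and C6 at the saddle point? How far has each bond travelled by then? And how high is the climb?

Take the distance. The optimised saddle point has a single imaginary frequency of 282i cm-1 and a C4-C6 distance of 2.33 Å at the transition state, and for comparison the finished ring has a C4-C6 distance of 1.54 Å at the product end of the path.

Next, the bonding. By bond order is meant the Wiberg bond order in the IAO basis, by charge the IAO charge, at B3LYP-D3(BJ)/def2-SVP. How far has the new bond come? C4-C6 has made 18% of its change in bond order at the transition state, with a C4-C6 bond order of 0.21. And the bonds bound to end up single? There you find a C4-C8 bond order of 1.42, a C7-C9 bond order of 1.59 and a C1-C6 bond order of 1.62. The pair bound to end up double stands at a C8-C7 bond order of 1.22 and a C9-C1 bond order of 1.24.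

What about the charges on the two atoms that meet? The calculation has 0.40 e on C4 at the reactant end of the path and 0.35 e on C4 at the transition state. For the other end of the new bond, it has -0.12 e on C6 at the reactant end of the path and -0.14 e on C6 at the transition state.

Where does this point lie between the two sides, and is there any pause on the way? The transition state is early, and the path runs in one stage.

Only now do you ask about energy. Unless something else is named, an energy here is an electronic energy at PBE0-D3(BJ)/def2-TZVP on geometries from B3LYP-D3(BJ)/def2-SVP in the gas phase, and a barrier is counted from the reactant at its lowest located minimum. How high is the climb, then? In the calculation, the barrier in electronic energy above the reactant at its lowest located minimum in the gas phase, always with the saddle point and the minima on both sides as optimised at B3LYP-D3(BJ)/def2-SVP, comes to 5.7 kcal/mol at B3LYP-D3(BJ)/def2-SVP, 6.3 kcal/mol at B3LYP-D3(BJ)/def2-TZVP, 8.2 kcal/mol at M06-2X/def2-TZVP, 5.0 kcal/mol at PBE0-D3(BJ)/def2-SVP and 5.3 kcal/mol at PBE0-D3(BJ)/def2-TZVP. Does a surrounding medium change that picture? Take one case: going from the gas phase to the SMD (solvation model based on density) continuum model of acetonitrile at B3LYP-D3(BJ)/def2-SVP, in electronic energy, moves the barrier, counted from the reactant at its lowest located minimum, by 0.6 kcal/mol, which counts as about the same.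

And where does the step end? The calculation closes it with a reaction energy in electronic energy between the separate, relaxed molecules of the two sides at PBE0-D3(BJ)/def2-TZVP//B3LYP-D3(BJ)/def2-SVP in the gas phase that comes to -34.8 kcal/mol.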